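The forecaster saw only the structures, the bonds that change, the level, the medium and the question; it saw no number of the calculation. The step as drawn is `CC/[N:3]=[C:2](\C)[O:4][C:7](=O)C(C)C>>CC[N:3]([C:2](C)=[O:4])[C:7](=O)C(C)C`. As drawn, from left to right, this step is a Mumm rearrangement.

In the reactant, C2 carries a methyl group, a double bond to N3 and a single bond to O4. N3 bears the ethyl group. O4 links C2 to C7, and C7 carries a carbonyl oxygen and an isopropyl group. In the product, N3 is bonded to the ethyl group, to C2 and to C7, and each of the two carbons at N3 bears a carbonyl oxygen. N3-C7 forms and O4-C7 breaks. C2-O4 rises to a double bond and C2-N3 drops to a single bond.

The forecaster pictured N3 attacking C7 while the O4-C7 bond broke. The forecaster reasoned that the shared attachment to C2 would force the old and new bonds to C7 to change within one tight ring of N3, C2, O4 and C7. It expected a poorly aligned approach of the nitrogen lone pair to C7. The breaking bond was expected to lie nearly orthogonal to the ideal direction of departure. A further cost should come from the partial loss of carbonyl conjugation at C7. The forecaster expected these costs to set the height of the barrier. It reasoned that shifts of this kind would be synchronous. Similar lengths were expected for the forming and breaking bonds at the transition state. The new N3-C7 bond should still be long at that point, and the breaking O4-C7 bond should be stretched. Both bonds were expected to stand about midway between made and broken, and the transition state should therefore look central.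

Now the calculation takes over, and here the level is ωB97M-V/def2-TZVP//B3LYP-D3(BJ)/def2-SVP in the gas phase, energies are told in electronic energy and a barrier is measured from the minimum at the reactant end of the path, save where something else is named. For the step as a whole the calculation gives a -17.4 kcal/mol reaction energy between the minima at the two ends of the path, in electronic energy at ωB97M-V/def2-TZVP//B3LYP-D3(BJ)/def2-SVP in the gas phase. The next question is the height of the saddle point. The barrier in electronic energy above the minimum at the reactant end of the path in the gas phase, always with the saddle point and the minima on both sides as optimised at B3LYP-D3(BJ)/def2-SVP, comes to 15.2 kcal/mol at B3LYP-D3(BJ)/def2-SVP, 15.6 kcal/mol at B3LYP/6-31G(d), 14.9 kcal/mol at B3LYP-D3(BJ)/def2-TZVP, 18.7 kcal/mol at M06-2X/def2-TZVP and 16.3 kcal/mol at ωB97M-V/def2-TZVP. The blind forecast of 32.0 kcal/mol for the barrier in electronic energy above the minimum at the reactant end of the path at ωB97M-V/def2-TZVP//B3LYP-D3(BJ)/def2-SVP in the gas phase proved 15.7 kcal/mol too high.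

The geometry comes next, beginning with the new bond. The product end of the path has an N3-C7 distance of 1.42 Å at the product end of the path, and the optimised saddle point has an N3-C7 distance of 1.90 Å at the transition state. The forecast of 1.95 Å for N3-C7 proved 0.05 Å too long, which counts as a hit.

The bond that breaks starts from an O4-C7 distance of 1.39 Å at the reactant end of the path, and the saddle point stretches it to an O4-C7 distance of 1.75 Å at the transition state. The forecast of 1.85 Å for O4-C7 proved 0.10 Å too long, which counts as a hit.

How far have the bonds come at that point? For this question, the bond orders are of Wiberg's kind, in the IAO basis and the charges are IAO charges, at B3LYP-D3(BJ)/def2-SVP. For the two bonds drawn as forming and breaking, the calculation has an N3-C7 bond order of 0.43 at the transition state and an O4-C7 bond order of 0.49. The two bonds at C2 show a C2-O4 bond order of 1.28 and a C2-N3 bond order of 1.56.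

The charges on the reacting atoms complete the account. For the oxygen the pair of values is -0.34 e on O4 at the reactant end of the path and -0.44 e on O4 at the transition state. For the nitrogen it is -0.34 e on N3 at the reactant end of the path and -0.28 e on N3 at the transition state. For the acyl carbon it is 0.53 e on C7 at the reactant end of the path and 0.50 e on C7 at the transition state.

Expressed as progress, N3-C7 stands at 39% of its change in bond order, and O4-C7 stands at 49% of its change in bond order. Over both bonds, the two forming and breaking bonds have made 44% of their change in bond order on average. The blind forecast that the transition state would be central holds: this is a central transition state.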